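`C/[CH:7]=[C:2](\O)N[C:8](O)=[O:1]`

Which bonds have to be made and broken among C2, C7, C8 and O1 in `C/[CH:7]=[C:2](\O)N[C:8](O)=[O:1]>>C[CH:7]1[O:1][C:8]2(O)N[C:2]21O`? The steps of one class all share one pattern of changing bonds between the same elements; in this step a carbon-carbon bond forms, a carbon-oxygen bond forms, a carbon-carbon double bond becomes a single bond and a carbon-oxygen double bond becomes a single bond; the members are steps that start from one molecule, taken from a public data set and computed anew. Membership goes by the changing bonds and by which of them share an atom, not by what else the molecule bears; the largest member has 9 non-hydrogen atoms. Take the reactant atom by atom. It is one open chain with a nitrogen in the middle. On one side of that nitrogen stands C2, which carries a hydroxyl group and is double-bonded to C7; C7 carries a methyl group and one hydrogen. On the other side stands C8, which carries a hydroxyl group and is double-bonded to O1. What has to happen? C8-C2 forms, joining the two carbons that flank the nitrogen. C7-O1 forms, joining the outer end of one double bond to the outer end of the other. C2-C7 drops to a single bond, and C8-O1 drops to a single bond. What does the product have that the reactant lacks? It has two rings that share the new C8-C2 bond: a ring of three atoms, C2, C8 and the nitrogen, and a ring of four atoms, C2, C7, O1 and C8. C2 and C8 each now bear a hydroxyl group, the nitrogen and two ring bonds to other ring atoms, and O1 is the ring oxygen between C7 and C8. Both barriers count from the minimum at the reactant end of the path, at B3LYP-D3(BJ)/def2-SVP in the gas phase, with geometries and harmonic frequencies of that level; in this class one molecule passes through the saddle point. A barrier with zero-point energy is the electronic barrier plus the change in the energy that vibrations retain at absolute zero. The electronic barrier of this step, 96.6 kcal/mol, becomes 93.9 kcal/mol with zero-point energy: the correction amounts to -2.7 kcal/mol. Among 107 steps of this class the correction runs from -2.5 kcal/mol to -1.0 kcal/mol in four cases of five, with -1.6 kcal/mol as its median; the step told here lies under that range. With 1.6 kcal/mol taken off, the electronic barrier met the barrier with zero-point energy within 0.9 kcal/mol in at least four of five counted steps; the same serves for a further step of the class. Applied here the rule yields 95.0 kcal/mol, the calculation 93.9 kcal/mol; that leaves 1.1 kcal/mol, which is outside the margin.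

How often such an estimate holds was counted on some computed cases of the class; for further cases it may hold less often.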